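Question: for the rearrangement `C=[C:4](N=[C:9]=[NH:7])[C:8](C)=O>>C=[C:4]1N=[C:9]1[NH:7][C:8](C)=O`, what would a reader of the structures alone forecast for the barrier, for the lengths of the two forming bonds at the saddle point and for the position of that saddle point, and what does the calculation give?

The forecaster thought of a skeletal rearrangement in which the changing bonds would move in a single event. The drawn structures show what has to happen. In the reactant `C=[C:4](N=[C:9]=[NH:7])[C:8](C)=O` the atom C4 carries a methylene group, the acetyl carbon C8 and a nitrogen. That nitrogen is joined to the cumulated carbon C9, and C9 ends in the nitrogen N7. In the product `C=[C:4]1N=[C:9]1[NH:7][C:8](C)=O` the bond C4-C9 forms, so a ring of three atoms closes, made of C4, the linking nitrogen and C9. The bond C8-N7 forms and the bond C8-C4 breaks, so the acetyl group passes from carbon to nitrogen. The reacting atoms C4, C9, N7 and C8 make up a ring of four atoms at the transition state.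

The forecaster reasoned that the small unsaturated ring of the product would be costly to build. It reasoned that the reaction should therefore cost energy, and that the transition state should look like the product, which means late. The forecaster argued that the cumulated unit would have to bend sharply at its central carbon and at the linking nitrogen. It thought that ring closure joined to an acyl transfer through a four-centre arrangement should be expensive, and it expected a very high barrier for that reason. For the geometry, the forecaster pictured a new ring bond that would already be fairly short at the saddle point. It expected the bond from the acetyl carbon to the terminal nitrogen to be somewhat longer than that, because the acyl transfer should trail slightly after the ring closure.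

Now to the computed geometry, beginning with the ring bond. The optimised saddle point has a C4-C9 distance of 1.48 Å at the transition state, set against a C4-C9 distance of 1.40 Å at the product end of the path. The blind forecast of 1.85 Å for C4-C9 at the transition state came out 0.37 Å too long. The acetyl carbon and its new partner come next: the structure shows a C8-N7 distance of 2.31 Å, while the finished amide bond corresponds to a C8-N7 distance of 1.41 Å at the product end of the path. For this second distance, the blind forecast of 1.95 Å for C8-N7 at the transition state came out 0.36 Å too short.

How far have the bonds come at that point? A word on definitions is needed here: charges are IAO charges and bond orders are Wiberg bond orders in the IAO basis, at B3LYP-D3(BJ)/def2-SVP. By this count C4-C9 has made 75% of its change in bond order at the transition state, and C8-C4 has made 78% of its change in bond order. The acyl capture stands apart: C8-N7 has made 14% of its change in bond order. In the calculation, on average the three forming and breaking bonds stand at 56% of their change in bond order. Concerning the place of the saddle point along the path, the blind forecast that the transition state would be late does not hold: the transition state is central.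

What remains is the height of the climb. The convention for energies is this: barriers are counted from the minimum at the reactant end of the path; unless something else is named they are given in electronic energy, in the gas phase, at ωB97M-V/def2-TZVP//B3LYP-D3(BJ)/def2-SVP. The product end of the path corresponds to a reaction energy in electronic energy between the minima at the two ends of the path at ωB97M-V/def2-TZVP//B3LYP-D3(BJ)/def2-SVP in the gas phase that comes to 19.0 kcal/mol. For the step itself the calculation finds a barrier in electronic energy above the minimum at the reactant end of the path at ωB97M-V/def2-TZVP//B3LYP-D3(BJ)/def2-SVP in the gas phase that comes to 86.0 kcal/mol. The blind forecast of 52.0 kcal/mol for the barrier in electronic energy above the minimum at the reactant end of the path at ωB97M-V/def2-TZVP//B3LYP-D3(BJ)/def2-SVP in the gas phase came out 34.0 kcal/mol too low.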